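Look at the groups on the reacting atoms in `[CH:4]#[N+:6][CH2-:7].C[C:9](C)=[CH:8]C=O>>C[C:9]1(C)[CH2:7][N:6]=[CH:4][C@H:8]1C=O`: one hydrogen on C4, two hydrogens on C7, two methyl groups on C9, and a hydrogen and a formyl group on C8. The step drawn here, read from left to right, is a 1,3-dipolar cycloaddition of a nitrile ylide to an alkene.

What is the first molecule? It is a chain of three atoms, C4, N6 and C7. C4 is tied to N6 by a triple bond, and N6 to C7 by a single bond. A formal positive charge sits on N6 and a formal negative charge on C7. And the second molecule? It is an aldehyde whose formyl group sits on C8, with C8 joined to C9 by a double bond. C9 carries no hydrogen at all.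

Which atoms meet? The two ends of the chain meet the two carbons of the double bond: C4 pairs with C8, and C7 pairs with C9. Two bonds form, then, C4-C8 and C7-C9, and each joins one molecule to the other. C8-C9 drops to a single bond.

What is new in the product? It has a five-membered ring of four carbons and one nitrogen, and both formal charges are gone. N6 now has a double bond to C4, which keeps its hydrogen. C9 is a ring carbon with two methyl groups, and C8 is a stereocentre with its hydrogen and formyl group.

The geometries come from B3LYP-D3(BJ)/def2-SVP; the barriers, electronic energies in the gas phase, count from the separated molecules. Between B3LYP/def2-SVP and B3LYP-D3(BJ)/def2-SVP this step's barrier moves by -7.9 kcal/mol: from 11.2 kcal/mol to 3.3 kcal/mol. The class's own record, 102 steps computed alike: a median move of -7.1 kcal/mol, eight of ten from -8.1 kcal/mol to -6.3 kcal/mol: this step lies inside that span. The barrier at B3LYP/def2-SVP with the class's median added came within 1.0 kcal/mol of the barrier at B3LYP-D3(BJ)/def2-SVP in eight of ten or more of these steps: allow for as much on a next step of the class. Tried on this step: 4.1 kcal/mol expected, 3.3 kcal/mol found at B3LYP-D3(BJ)/def2-SVP: off by 0.8 kcal/mol, inside the allowance.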